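What barrier, what lengths of the two changing bonds and what position of the transition state belong to the step `FC(F)(F)[C@H:8]([CH:6]=[CH2:5])[C@H:9](c1ccccc1)[CH:1]=[CH2:7]>>FC(F)(F)/[CH:8]=[CH:6]\[CH2:5][CH2:7]/[CH:1]=[CH:9]/c1ccccc1`? The forecaster could see the structures, the bonds that change, the level and the medium, and it could see no number of the calculation. As drawn, from left to right, this step is a Cope rearrangement. C8 bears the trifluoromethyl group and the alkene carbons C6 and C5; C9 bears the phenyl group and the alkene carbons C1 and C7. As drawn, C8-C9 breaks and C5-C7 forms. C6-C8 rises to a double bond, C9-C1 rises to a double bond, C5-C6 drops to a single bond and C1-C7 drops to a single bond. The transition state in question is the boat: its six reacting atoms lie roughly as in the boat form of cyclohexane.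

The forecaster reasoned that the boat array would carry a penalty from eclipsing between the two allyl halves. It reasoned that the phenyl group on C9 would stabilize radical-like character as C8-C9 stretched and would lower the barrier. It thought that the trifluoromethyl group on C8 would add pressure along the breaking bond and would favour cleavage. The forecaster expected both groups to push the transition state toward a dissociative geometry. The forecaster argued that the new conjugated styrene unit would make the step exothermic, and it concluded that the transition state would be early. All this would point to a boat barrier lowered by the phenyl group, a forming bond C5-C7 still long, and a breaking bond C8-C9 clearly stretched short of rupture.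

For the energies, unless something else is named, barriers are counted from the reactant at its lowest located minimum and given in electronic energy, in the gas phase, at ωB97M-V/def2-TZVP//B3LYP-D3(BJ)/def2-SVP. Level after level on the same structures (the saddle point and the minima on both sides, from B3LYP-D3(BJ)/def2-SVP), the barrier in electronic energy above the reactant at its lowest located minimum in the gas phase reads 31.4 kcal/mol at B3LYP-D3(BJ)/def2-SVP, 32.9 kcal/mol at B3LYP/6-31G(d), 30.7 kcal/mol at B3LYP-D3(BJ)/6-31G(d), 41.9 kcal/mol at ωB97X-D/def2-SVP and 42.3 kcal/mol at ωB97M-V/def2-TZVP. The blind forecast of 36.0 kcal/mol for the barrier in electronic energy above the reactant at its lowest located minimum at ωB97M-V/def2-TZVP//B3LYP-D3(BJ)/def2-SVP in the gas phase came out 6.3 kcal/mol too low.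

Now the geometry of the saddle point. The breaking bond begins at a C8-C9 distance of 1.57 Å at the reactant end of the path and reaches a C8-C9 distance of 2.33 Å at the transition state. The forecast of 2.15 Å for C8-C9 came out 0.18 Å too short. Read from the other end of the path, the forming bond has a C5-C7 distance of 1.55 Å at the product end of the path, and the saddle point has a C5-C7 distance of 2.37 Å at the transition state. The forecast of 2.40 Å for C5-C7 came out 0.03 Å too long, which counts as a hit. Side by side, C8-C9 at the transition state, 2.33 Å, is shorter than C5-C7, 2.37 Å.

The remaining question is the position of the transition state on the path. For this, the charges are IAO charges and the bond orders are of Wiberg's kind, in the IAO basis, at B3LYP-D3(BJ)/def2-SVP. The two bonds at the centre of the step show a bond order of 0.30 for C5-C7 at the transition state and a bond order of 0.32 for C8-C9. Along the chain from C8 to C5, the saddle point has a bond order of 1.42 for C6-C8 and a bond order of 1.53 for C5-C6. Along the chain from C9 to C7, the same point has a bond order of 1.39 for C9-C1 and a bond order of 1.55 for C1-C7. Measured against the two ends of the path, C5-C7 has made 31% of its change in bond order, and C8-C9 has made 65% of its change in bond order. The two forming and breaking bonds have made 48% of their change in bond order on average. The blind forecast that the transition state would be early does not hold: the transition state is central.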